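In `[CH:5]#[N+:8][NH-:9].c1coc([CH:1]=[O:3])n1>>c1coc([C@@H:1]2[NH:9][N:8]=[CH:5][O:3]2)n1` the aldehyde carbon C1 carries one hydrogen and an oxazole ring, attached through the ring carbon that stands between the ring oxygen and the ring nitrogen, and C1 is double-bonded to O3. The other molecule, the nitrile imine `[CH:5]#[N+:8][NH-:9]`, is a chain of three heavy atoms: C5 carries one hydrogen and is triple-bonded to N8, which has a formal plus charge, and N9, bonded to N8, carries one hydrogen and a formal minus charge. As drawn, from left to right, this step is a 1,3-dipolar cycloaddition of a nitrile imine to a carbonyl group. The product `c1coc([C@@H:1]2[NH:9][N:8]=[CH:5][O:3]2)n1` is one molecule with a five-membered ring made of C1, N9, N8, C5 and O3, and the oxazole ring stands on C1. Two bonds are new: C5-O3 joins the carbon of the nitrile imine to the carbonyl oxygen, and N9-C1 joins its negatively charged nitrogen to the aldehyde carbon. C5-N8, a triple bond on the left, is a double bond on the right, and O3-C1 drops to a single bond. The product carries no formal charges. C1 bears four different groups in the product, namely hydrogen, the oxazole ring, N9 and O3, and it is drawn as a stereocentre of one configuration. Reaction energies are differences between the separate, relaxed molecules of the two sides; the comparison is of electronic energies in the gas phase; only the level of the energy changes: the geometries are those of B3LYP-D3(BJ)/def2-SVP. From B3LYP-D3(BJ)/def2-SVP to ωB97M-V/def2-TZVP this step's reaction energy goes from -49.2 kcal/mol to -56.9 kcal/mol; that is a shift of -7.7 kcal/mol. For this class (67 counted steps), the median shift is -5.9 kcal/mol, with eight of ten between -7.6 kcal/mol and -4.9 kcal/mol; this step is among those counted and lies under that span. With a further step of this class in hand, take 5.9 kcal/mol off the value at B3LYP-D3(BJ)/def2-SVP, and the result estimates its reaction energy at ωB97M-V/def2-TZVP, give or take 1.7 kcal/mol, as far as that span reaches from the median; such a margin covers the move from one level to the other and says nothing of the error left at the second. This step by the rule: -49.2 kcal/mol less 5.9 kcal/mol comes to -55.1 kcal/mol, where ωB97M-V/def2-TZVP gives -56.9 kcal/mol, a gap of 1.8 kcal/mol, outside the margin.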